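`C[B:8](C)[CH2:5][C:3](c1cccc([N+](=O)[O-])c1)=[O:2]`

Let us begin with the left-hand structure on the board. Boron B8 carries two methyl groups and sits on the methylene carbon C5. C5 is joined to the carbonyl carbon C3, and C3 holds the oxygen O2 and a benzene ring with a nitro group on it. Here is the whole step, with the reacting atoms labelled: `C[B:8](C)[CH2:5][C:3](c1cccc([N+](=O)[O-])c1)=[O:2]>>C[B:8](C)[O:2][C:3](c1cccc([N+](=O)[O-])c1)=[CH2:5]`.

The step drawn here, read from left to right, is a 1,3-shift of boron from carbon to oxygen in an alpha-boryl ketone.

Reading across the arrow, one bond forms, B8-O2, and one breaks, B8-C5. C5-C3 rises to a double bond, and C3-O2 drops to a single bond. On the right, boron still carries its two methyl groups, C5 is a methylene end, and the ring with its nitro group stays on C3 as drawn.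

Now we put our questions on the board. How high is the saddle point between these two structures? When we say "the barrier", which number do we mean? How far does that number move if we keep the structures and change the level? And where does the step lead?

We need a footing for any energy we write up: the level is ωB97M-V/def2-TZVP//B3LYP-D3(BJ)/def2-SVP in the gas phase and the energies are given in electronic energy, unless something else is named; a barrier is counted from the reactant at its lowest located minimum. On that footing, the calculation finds a barrier in electronic energy above the reactant at its lowest located minimum at ωB97M-V/def2-TZVP//B3LYP-D3(BJ)/def2-SVP in the gas phase that comes to 9.8 kcal/mol.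

Next we leave the structures alone and change only the level used for their energies. With the saddle point and the minima on both sides kept as optimised at B3LYP-D3(BJ)/def2-SVP, the barrier in electronic energy above the reactant at its lowest located minimum in the gas phase comes to 10.8 kcal/mol at B3LYP-D3(BJ)/def2-SVP, 8.2 kcal/mol at M06-2X/6-31G(d), 11.2 kcal/mol at ωB97X-D/def2-SVP and 9.8 kcal/mol at ωB97M-V/def2-TZVP.

Let us set two of these against the level that supplied the geometries. In electronic energy in the gas phase, the change from B3LYP-D3(BJ)/def2-SVP to M06-2X/6-31G(d)//B3LYP-D3(BJ)/def2-SVP lowers the barrier, counted from the reactant at its lowest located minimum, by 2.6 kcal/mol. For the other one, in electronic energy in the gas phase, the change from B3LYP-D3(BJ)/def2-SVP to ωB97X-D/def2-SVP//B3LYP-D3(BJ)/def2-SVP moves the barrier, counted from the reactant at its lowest located minimum, by 0.4 kcal/mol, which counts as about the same.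

That leaves the far end of the path. The step has a -18.4 kcal/mol reaction energy in electronic energy between the minima at the two ends of the path at B3LYP-D3(BJ)/def2-SVP in the gas phase. The step shows a -17.5 kcal/mol reaction energy in electronic energy between the minima at the two ends of the path at ωB97M-V/def2-TZVP//B3LYP-D3(BJ)/def2-SVP in the gas phase.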